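We begin with the two molecules on the board, `c1ccc([C:2]([CH:9]=[C:8]=[O:7])=[O:5])cc1` and `CCO[C:4]#[CH:10]`. In the first, C2 bears the phenyl ring and the carbonyl oxygen O5. C2 is bonded to C9, and C9 to C8, the cumulated carbon that carries O7. In the second, C4 bears the ethoxy group, and C10 is the terminal alkyne carbon with its hydrogen. The product we draw is `CCO[c:4]1[o:5][c:2](-c2ccccc2)[cH:9][c:8](=[O:7])[cH:10]1`. That product holds a ring of six atoms. Two bonds form, O5-C4 and C8-C10. The step drawn here, read from left to right, is a [4+2] cycloaddition of an alpha-oxoketene with an alkyne to a 4H-pyran-4-one.

What would someone with only these structures say? The forecaster reasoned that the ethoxy group would push electrons into the triple bond. It reasoned that C10 should turn nucleophilic and C4 electrophilic. The forecaster judged C8 to be the most electrophilic site of the electron-poor ketene. It expected C10 to attack C8 and O5 then to close onto C4. The forecaster reasoned that this push-pull match should keep the barrier beneath that of a neutral alkyne with an all-carbon diene. The forecaster argued that a triple bond and the ketene would be consumed. It reasoned that two strong bonds would replace them and that the new ring would gain delocalization. A large downhill step should result.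

Now we need energies. The level is ωB97M-V/def2-TZVP//B3LYP-D3(BJ)/def2-SVP in the gas phase and the energies are given in electronic energy, unless something else is named; a barrier is counted from the separated molecules. For the climb to the saddle point, the calculation gives a barrier of 8.8 kcal/mol in electronic energy above the separated molecules at ωB97M-V/def2-TZVP//B3LYP-D3(BJ)/def2-SVP in the gas phase. The blind forecast of 18.0 kcal/mol for the barrier in electronic energy above the separated molecules at ωB97M-V/def2-TZVP//B3LYP-D3(BJ)/def2-SVP in the gas phase lies 9.2 kcal/mol over the calculated value.

From where do we count? Start the count at the complex and we have a barrier of 13.9 kcal/mol in electronic energy above the complex of the two partners at ωB97M-V/def2-TZVP//B3LYP-D3(BJ)/def2-SVP in the gas phase. We can also ask what separates the two zeros on the geometry's own level. Here, counted from the complex of the two partners the barrier in electronic energy at B3LYP-D3(BJ)/def2-SVP in the gas phase is 7.1 kcal/mol higher than counted from the separated molecules. One caution: in a basis of this size each partner borrows the other's basis functions once the two are close, which lowers the complex and the transition state by a few kcal/mol against the separated molecules (basis-set superposition).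

Now we turn to the level of theory. On the geometries optimised at B3LYP-D3(BJ)/def2-SVP, the saddle point's and those of the minima on both sides, the barrier in electronic energy above the separated molecules in the gas phase comes to 2.1 kcal/mol at B3LYP-D3(BJ)/def2-SVP, 7.7 kcal/mol at M06-2X/6-311+G(d,p), 2.1 kcal/mol at PBE0-D3(BJ)/def2-SVP and 8.8 kcal/mol at ωB97M-V/def2-TZVP. Going from B3LYP-D3(BJ)/def2-SVP to M06-2X/6-311+G(d,p)//B3LYP-D3(BJ)/def2-SVP, in electronic energy in the gas phase, raises the barrier, counted from the separated molecules, by 5.6 kcal/mol. Next to that, going from B3LYP-D3(BJ)/def2-SVP to PBE0-D3(BJ)/def2-SVP//B3LYP-D3(BJ)/def2-SVP, in electronic energy in the gas phase, moves the barrier, counted from the separated molecules, by 0.0 kcal/mol, which counts as about the same.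

Last come the continuum media. Going from the gas phase to a conductor-like polarizable continuum model of toluene at B3LYP-D3(BJ)/def2-SVP, in electronic energy, raises the barrier, counted from the separated molecules, by 1.8 kcal/mol, and going from the gas phase to the SMD (solvation model based on density) continuum model of toluene at B3LYP-D3(BJ)/def2-SVP, in electronic energy, raises the barrier, counted from the separated molecules, by 1.5 kcal/mol. Going from the gas phase to a conductor-like polarizable continuum model of acetonitrile at B3LYP-D3(BJ)/def2-SVP, in electronic energy, raises the barrier, counted from the separated molecules, by 3.4 kcal/mol, and going from the gas phase to the SMD (solvation model based on density) continuum model of acetonitrile at B3LYP-D3(BJ)/def2-SVP, in electronic energy, raises the barrier, counted from the separated molecules, by 3.0 kcal/mol.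

Where does the step lead? We end on a reaction energy in electronic energy between the separate, relaxed molecules of the two sides at ωB97M-V/def2-TZVP//B3LYP-D3(BJ)/def2-SVP in the gas phase that comes to -68.5 kcal/mol. The blind forecast of -53.0 kcal/mol for the reaction energy in electronic energy between the separate, relaxed molecules of the two sides at ωB97M-V/def2-TZVP//B3LYP-D3(BJ)/def2-SVP in the gas phase lies 15.5 kcal/mol over the calculated value. We also have a reaction energy in electronic energy between the minima at the two ends of the path at ωB97M-V/def2-TZVP//B3LYP-D3(BJ)/def2-SVP in the gas phase that comes to -63.4 kcal/mol. The calculation adds a reaction energy in electronic energy between the minima at the two ends of the path at B3LYP-D3(BJ)/def2-SVP in the gas phase that comes to -66.9 kcal/mol.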